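`O=[C:4]=[C:9](F)F.COC(=O)OC[C:7]#[CH:2]`

Both reactions start from the same ketene, `O=C=C(F)F`, and both use a terminal alkyne, with C2 as the end that carries hydrogen and C7 as the end joined to a methylene carbon. One of the two reactions, as drawn, is `O=[C:4]=[C:9](F)F.COC(=O)OC[C:7]#[CH:2]>>COC(=O)OC[C:7]1=[CH:2][C:4](=O)[C:9]1(F)F`. C9 of the ketene bonds to C7, and C4 bonds to C2: C9-C7 and C4-C2 form in the same step, while C9-C4 drops to a single bond and C2-C7 drops to a double bond. The product `COC(=O)OC[C:7]1=[CH:2][C:4](=O)[C:9]1(F)F` holds a four-membered ring with a ketone in it. Only one thing differs between the two reactions. The methylene carbon bears the methoxycarbonyloxy group in `[CH:2]#[C:7]COC(=O)OC` and the dimethoxymethyl group in `[CH:2]#[C:7]CC(OC)OC`. The group is attached to the methylene carbon, that carbon is bonded to C7, and no atom of the group gains or loses a bond as drawn. What does a change at that distance do to the barrier? Does it reach the two new bonds, and does it reach the charges on the alkyne carbons? Here the level is ωB97M-V/def2-TZVP//B3LYP-D3(BJ)/def2-SVP in the gas phase, energies are told in electronic energy and a barrier is measured from the separated molecules, save where something else is named. The calculation finds that from the methoxycarbonyloxy member to the dimethoxymethyl member the barrier in electronic energy above the separated molecules at ωB97M-V/def2-TZVP//B3LYP-D3(BJ)/def2-SVP in the gas phase goes down by 3.2 kcal/mol, from 8.4 kcal/mol to 5.2 kcal/mol. What does each transition state look like? The charges are IAO charges and the bond orders are of Wiberg's kind, in the IAO basis, at B3LYP-D3(BJ)/def2-SVP. The transition state is early in both members. The changed group stands on the carbon bonded to C7, and the new bond at C7 is C9-C7. How far has C9-C7 come compared with C4-C2? At the transition state of the methoxycarbonyloxy member, C9-C7 is less advanced than C4-C2, and at the transition state of the dimethoxymethyl member, C4-C2 is further along than C9-C7. What charge sits on each of the two alkyne carbons? The charge on C7 at the transition state of the dimethoxymethyl member, 0.09 e, is more positive than that at the transition state of the methoxycarbonyloxy member, 0.06 e. In the same comparison, the charge on C2 at the transition state of the methoxycarbonyloxy member, -0.15 e, is more positive than that at the transition state of the dimethoxymethyl member, -0.18 e. Beyond these two atoms, the two members are about the same in the mean share of their change in bond order that the two forming bonds have made, the charge on C9, the charge on C4 and the synchronicity, all at the transition state. Where does the step end? The reaction energy in electronic energy between the separate, relaxed molecules of the two sides at ωB97M-V/def2-TZVP//B3LYP-D3(BJ)/def2-SVP in the gas phase for the methoxycarbonyloxy member, -74.8 kcal/mol, and that for the dimethoxymethyl member, -74.7 kcal/mol, are about the same. A last comparison returns to the barrier: the barrier in electronic energy above the separated molecules at B3LYP-D3(BJ)/def2-SVP in the gas phase for the dimethoxymethyl member, -0.4 kcal/mol, is lower than that for the methoxycarbonyloxy member, 2.6 kcal/mol.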